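`[H]/N=C(/C)[C:6](=[C:4]=C)[N:3]=[CH2:9]`

I start with the bonds. C9-C4 forms. That is the one new bond. Around it, C6-C4 drops to a single bond, C6-N3 rises to a double bond, and C9-N3 drops to a single bond. I check this against the starting structure, `[H]/N=C(/C)[C:6](=[C:4]=C)[N:3]=[CH2:9]`. C6 carries the allene carbon C4 on one side and N3 on the other, and N3 holds the methylene end C9. C9 and C4 are the two ends of that chain, so joining them closes a ring. The product is `[H]/N=C(/C)[C:6]1=[N:3][CH2:9][C:4]1=C`, a ring of four atoms with a methylene group outside it on C4.

What do I want to know? How high is the barrier in free energy? And how long does a molecule wait in front of it?

I fix the convention before any energy: the level is ωB97M-V/def2-TZVP//B3LYP-D3(BJ)/def2-SVP in the gas phase and the energies are given in free energy (low modes after Grimme, 1 M), unless something else is named; a barrier is counted from the minimum at the reactant end of the path. For this ring closure the calculation finds a barrier of 30.4 kcal/mol in free energy (low modes after Grimme, 1 M) above the minimum at the reactant end of the path at ωB97M-V/def2-TZVP//B3LYP-D3(BJ)/def2-SVP in the gas phase.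

Now I translate that into time. A rate constant here is what transition state theory gives for such a barrier at one temperature, for the gas phase. A half-life is the time after which half of the starting molecules are left at that rate constant. Only one molecule reacts, so no partner enters.

The theory turns the barrier into an Eyring rate constant of 3.0 x 10^-10 s-1 at 298.15 K (25 °C), from the free energy (low modes after Grimme, 1 M) barrier carried to that temperature. This yields a half-life of 73.4 y at 298.15 K (25 °C), from the free energy (low modes after Grimme, 1 M) barrier carried to that temperature. That is measured in years, and it outlasts a working life.

I hold these figures with caution. None of these times is sharper than the barrier behind it, and a barrier at this level may be off by 3 to 5 kcal/mol, which at room temperature is a factor of about 160 to 4,600 in rate.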